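The rings of `Clc1ccc(Cn2cc([C:6](=[O:2])[C:7]([NH:3][c:1]3ccon3)=[O:4])c3ccccc32)cc1`, molecule A, are an indole, a chlorobenzene and an isoxazole. A methylene group joins the chlorobenzene to the indole nitrogen, and the carbonyl carbons C6 and C7 form a chain from an indole ring carbon to N3, which carries H3 and bears the isoxazole at C1. The rings of `Cc1cc[c:9]([C:11]([NH:8][c:10]2sc3c(c2C(N)=O)CCCC3)=[O:12])s1`, molecule B, are a methylthiophene and a second thiophene fused to a cyclohexene. The carbonyl carbon C11 bonds to the methylthiophene at C9 and to N8, which carries H8 and bears the fused thiophene at C10; the ring carbon beside C10 holds a primary carboxamide.

The step, each time, is a turn about the carbon-nitrogen bond of an N-aryl amide. In both drawings the moving bond joins a carbonyl carbon to a nitrogen holding a hydrogen and a ring carbon. At the carbon end, C7 has a second carbonyl as its neighbour, whereas C11 has a thiophene ring. At the nitrogen end, an isoxazole in molecule A stands against a substituted fused thiophene in molecule B. A neural network potential named OrbMol v2 provided the energies and coordinates.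

The account begins with the isoxazole amide. C1 and H3 of molecule A trade places: C1 is on the side of O4 in the first minimum, H3 in the second minimum. C7-N3 of molecule A moves from 1.35 Å through 1.44 Å in the transition structure to 1.36 Å. In the first minimum the contact H3···O2 of molecule A is 2.1 Å, at the transition state 3.6 Å, in the second minimum 3.8 Å. The group joined through N3-C1 of molecule A turns as well. C7-C6 of molecule A turns as well on the way.

Gas-phase electronic energy is meant, counted from the first minimum.

The path requires a climb of 23.8 kcal/mol to the saddle point for molecule A.

Each barrier comes from one starting conformer only.

The second minimum of molecule A sits 8.3 kcal/mol above the first.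

The thiophene amide follows. In the first minimum C10 of molecule B stands on the side of O12, and in the second minimum H8 does. C11-N8 of molecule B goes from 1.37 Å in the first minimum to 1.44 Å in the transition structure and to 1.38 Å in the second minimum.

The potential mimics ωB97M-V/def2-TZVPD.

C9-C11 of molecule B turns as well on the way. This path carries a barrier of 16.0 kcal/mol for molecule B. The second minimum of molecule B sits 10.4 kcal/mol above the first.

Each molecule has a single computed transition state here, and more may exist.

Set side by side, the two climbs turn carbonyl-nitrogen bonds of one kind.

Molecule B passes over a barrier 7.8 kcal/mol lower than that of molecule A.

The groups on the two axes remain those of the drawings, with a carbonyl and an isoxazole on one and a thiophene and a fused thiophene on the other.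

These are different molecules, so a gap in barrier need not come from the axis alone.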